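The forecaster thought of a handover when we put `C1CC1[NH2+:6][BH3-:8].C1CC[C:9](=[O:5])C1>>C1CC1[NH:6][BH2:8].C1CC[CH:9]([OH:5])C1` on the board: B8 would pass H8 to C9 as a hydride, and N6 would pass H6 to O5 as a proton.

The step drawn here, read from left to right, is a transfer of two hydrogens from an amine borane to a carbonyl group.

Partner A is `[BH3-:8][NH2+:6]C1CC1`, which bears N6, H8, H6 and B8, and partner B is `[O:5]=[C:9]1CCCC1`, which bears O5 and C9.

Let us read the drawing slowly before we go on. N6 carries H6 and B8, and B8 carries H8. Partner A has a three-membered carbon ring on its nitrogen, and partner B is a five-membered ring. Two bonds form, H6-O5 and H8-C9, and two break, H6-N6 and B8-H8. C9-O5 drops to a single bond.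

Now we follow the forecaster's argument. The forecaster pictured B8, H8, C9, O5, H6 and N6 closing a ring. The forecaster reasoned that the two transfers would support each other. As negative charge built on O5, H6 should arrive from N6 to neutralise it. The forecaster argued that no charge separation should arise, which should keep the climb in check. The forecaster also thought that the strength of the bonds being broken would push the other way. The forecaster reasoned that the cyclopropyl group on N6 would make H6 a little more willing to leave. From these pulls the forecaster concluded on one figure for the barrier above the complex.

For the geometry, the forecaster judged the hydride shift to be the decisive event. The oxygen would then pull H6 across. The forecaster expected H8-C9 to be clearly formed yet still beyond its final length. The forecaster expected H6-O5 to be the longer of the two forming bonds, with H6 still mostly bound to N6. The forecaster concluded that the transition state would be central, balanced between reactant and product character.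

Now we turn to the calculation, and we fix our terms before any energy appears: barriers are counted from the complex of the two partners; unless something else is named they are given in electronic energy, in the gas phase, at ωB97M-V/def2-TZVP//B3LYP-D3(BJ)/def2-SVP. The saddle point carries a single imaginary frequency of 789i cm-1. For the climb to it, the calculation gives a barrier in electronic energy above the complex of the two partners at ωB97M-V/def2-TZVP//B3LYP-D3(BJ)/def2-SVP in the gas phase that comes to 19.7 kcal/mol. The blind forecast of 24.0 kcal/mol for the barrier in electronic energy above the complex of the two partners at ωB97M-V/def2-TZVP//B3LYP-D3(BJ)/def2-SVP in the gas phase was 4.3 kcal/mol too high. Across the whole step we then have a reaction energy in electronic energy between the minima at the two ends of the path at ωB97M-V/def2-TZVP//B3LYP-D3(BJ)/def2-SVP in the gas phase that comes to -8.5 kcal/mol.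

Let us go to the geometry, bond by bond. For the oxygen side we have H6-O5 at 0.97 Å at the product end of the path and H6-O5 at 1.33 Å at the transition state. The forecast of 1.45 Å for H6-O5 was 0.12 Å too long. Over at C9 the optimised structures have H8-C9 at 1.11 Å at the product end of the path and H8-C9 at 1.37 Å at the transition state. The forecast of 1.42 Å for H8-C9 was 0.05 Å too long, which counts as a hit. The breaking bonds start at H6-N6 at 1.03 Å at the reactant end of the path and B8-H8 at 1.23 Å. Then we find H6-N6 at 1.17 Å at the transition state and B8-H8 at 1.37 Å.

We need one more convention on the board: the bond orders are of Wiberg's kind, in the IAO basis and the charges are IAO charges, at B3LYP-D3(BJ)/def2-SVP. The bonds between the heavy atoms carry a C9-O5 bond order of 1.34 at the transition state and a B8-N6 bond order of 0.91. Which way do the frontier orbitals pair up? The gap from the HOMO of partner B to the LUMO of partner A at B3LYP-D3(BJ)/def2-SVP, 7.2 eV, is larger than the gap from the HOMO of partner A to the LUMO of partner B at B3LYP-D3(BJ)/def2-SVP, 6.7 eV. On the flow of charge between the molecules, partner A has given up 0.24 e of charge at the transition state, and partner B has taken up 0.24 e of charge at the transition state.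

That leaves the look of the transition state, so we take the hydrogens one at a time. For H6, H6-O5 has made 34% of its change in bond order at the transition state, and H6-N6 has made 33% of its change in bond order. At the transition state, H6-O5 and H6-N6 are about equally far along. For H8, H8-C9 has made 46% of its change in bond order at the transition state, and B8-H8 has made 48% of its change in bond order. At the transition state, B8-H8 and H8-C9 are about equally far along. Along the path the bonds change in one stage. The four forming and breaking bonds have made 40% of their change in bond order on average at the transition state. The blind forecast that the transition state would be central holds: the saddle point is central.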